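On the benzene ring of the reactant in `O=C(OCc1ccc(cc1)-c1oc2ccccc2c1C(NCC(C)C)=O)c1[c:1]c(OC[CH:5]=[CH2:6])c(cc1)[N+](=O)[O-]>>o1c(-c2ccc(COC(c3[c:1]4c(OC[C@H:5]4[CH2:6])c([N+](=O)[O-])cc3)=O)cc2)c(C(=O)NCC(C)C)c2ccccc21`, C1 is the radical carbon; one of its ring neighbours bears the ester group and the other bears the allyloxy group. The ring carbon beyond the allyloxy carbon bears the nitro group. Within the allyl group, the oxygen is bonded to a methylene carbon, that carbon is bonded to C5, and C5 is double-bonded to the terminal carbon C6. Away from these atoms, the ester oxygen leads through a methylene group to a second benzene ring, and from there to a benzofuran that carries an isobutyl amide. Setting the two sides next to each other, C5-C1 forms and C6-C5 becomes single. The product is drawn with its unpaired electron on C6. The drawing shows a five-membered ring closure by an aryl radical on an allyl group.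

How far apart are C1 and C5 in the transition structure, and what length does C6-C5 have there? The double bond of the reactant appears with C6-C5 of length 1.32 Å at the reactant end. The calculation then shows C5-C1 measuring 2.37 Å in the transition state, alongside C6-C5 measuring 1.34 Å in the transition structure. The closed ring has C5-C1 measuring 1.53 Å in the path's last minimum, with a C6-C5 separation of 1.49 Å at the path's end.

How large is the barrier, and what energy separates the two sides? For these energies, the measure is gas-phase electronic energy, from the minimum at the start of the path. Both energies and geometries come from a neural network potential named OrbMol v2. The calculation gives a barrier of 2.9 kcal/mol. Computed for the same step is a reaction energy of -35.1 kcal/mol between the path's two minima. The barrier is that of one starting conformer. The potential mimics ωB97M-V in def2-TZVPD.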